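How high is the barrier of the step below, and how does the quoted value depend on the kind of energy and the level of theory? The step as drawn is `O=c1o[cH:2][cH:3][cH:1][cH:4]1.F[CH:6]=[CH2:8]>>O=C1O[C@@H:2]2[CH:3]=[CH:1][C@H:4]1[CH2:8][C@H:6]2F`. In the ring partner, C2 bears the ring oxygen and C4 is bonded to the carbonyl carbon. In the other partner, C6 bears the fluorine and C8 is a terminal methylene. C4-C8 and C2-C6 form in the same step. C1-C3 rises to a double bond, while C3-C2, C4-C1 and C8-C6 each drop to a single bond.

As drawn, from left to right, this step is a Diels-Alder reaction of a 2-pyrone with an alkene.

The forecaster reasoned that disrupting the delocalised ring should cost more than in a simple open-chain diene. The forecaster judged the fluorine-bearing alkene a poor dienophile, and it reasoned that fluorine would do little to speed the addition. It expected a barrier above that of an activated pair. Trading two pi bonds for two sigma bonds should release energy, but the lost delocalisation and the bridged bicycle should trim that gain.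

Unless the sentence names something else, read every energy as electronic energy at ωB97M-V/def2-TZVP on geometries from B3LYP-D3(BJ)/def2-SVP in the gas phase and every barrier as measured from the separated molecules. The calculation arrives at a barrier of 21.6 kcal/mol in electronic energy above the separated molecules at ωB97M-V/def2-TZVP//B3LYP-D3(BJ)/def2-SVP in the gas phase. The blind forecast of 25.0 kcal/mol for the barrier in electronic energy above the separated molecules at ωB97M-V/def2-TZVP//B3LYP-D3(BJ)/def2-SVP in the gas phase came out 3.4 kcal/mol too high.

Including the vibrational ground state gives a barrier of 23.2 kcal/mol in electronic energy with zero-point energy above the separated molecules at ωB97M-V/def2-TZVP//B3LYP-D3(BJ)/def2-SVP in the gas phase. The enthalpy of activation is the enthalpy difference between the saddle point and the separated molecules: the electronic difference plus zero-point and thermal corrections and the pressure-volume term. For this quantity, the step has a barrier of 22.3 kcal/mol in enthalpy above the separated molecules at ωB97M-V/def2-TZVP//B3LYP-D3(BJ)/def2-SVP in the gas phase. The first free-energy value is a barrier of 36.1 kcal/mol in free energy (harmonic, 1 atm) above the separated molecules at ωB97M-V/def2-TZVP//B3LYP-D3(BJ)/def2-SVP in the gas phase. Treating the low modes differently gives a barrier of 36.2 kcal/mol in free energy (low modes after Grimme, 1 atm) above the separated molecules at ωB97M-V/def2-TZVP//B3LYP-D3(BJ)/def2-SVP in the gas phase. Changing the standard state of the harmonic treatment gives a barrier of 34.2 kcal/mol in free energy (harmonic, 1 M) above the separated molecules at ωB97M-V/def2-TZVP//B3LYP-D3(BJ)/def2-SVP in the gas phase. Combining both changes gives a barrier of 34.3 kcal/mol in free energy (low modes after Grimme, 1 M) above the separated molecules at ωB97M-V/def2-TZVP//B3LYP-D3(BJ)/def2-SVP in the gas phase.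

The level of theory is the remaining variable. Level after level on the same structures (the saddle point and the minima on both sides, from B3LYP-D3(BJ)/def2-SVP), the barrier in electronic energy above the separated molecules in the gas phase reads 17.5 kcal/mol at B3LYP-D3(BJ)/def2-SVP, 14.6 kcal/mol at PBE0-D3(BJ)/def2-SVP, 20.5 kcal/mol at ωB97X-D/def2-SVP and 21.6 kcal/mol at ωB97M-V/def2-TZVP. Set against B3LYP-D3(BJ)/def2-SVP, PBE0-D3(BJ)/def2-SVP//B3LYP-D3(BJ)/def2-SVP lowers the barrier, counted from the separated molecules, by 2.9 kcal/mol; both barriers are in electronic energy in the gas phase, whereas set against B3LYP-D3(BJ)/def2-SVP, ωB97X-D/def2-SVP//B3LYP-D3(BJ)/def2-SVP raises the barrier, counted from the separated molecules, by 3.0 kcal/mol; both barriers are in electronic energy in the gas phase.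

The step ends at the bridged product. The path shows a reaction energy that comes to -27.5 kcal/mol in electronic energy between the minima at the two ends of the path at ωB97M-V/def2-TZVP//B3LYP-D3(BJ)/def2-SVP in the gas phase. The geometry's own level shows a reaction energy that comes to -21.6 kcal/mol in electronic energy between the minima at the two ends of the path at B3LYP-D3(BJ)/def2-SVP in the gas phase. The separate molecules show a reaction energy that comes to -31.5 kcal/mol in electronic energy between the separate, relaxed molecules of the two sides at ωB97M-V/def2-TZVP//B3LYP-D3(BJ)/def2-SVP in the gas phase. The blind forecast of -19.0 kcal/mol for the reaction energy in electronic energy between the separate, relaxed molecules of the two sides at ωB97M-V/def2-TZVP//B3LYP-D3(BJ)/def2-SVP in the gas phase came out 12.5 kcal/mol too high.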